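`C[N:3](C[CH:2]=[CH2:9])[C:1](=O)O`

The ring in which the bonds change has four atoms at the saddle point, C1, N3, C2 and C9, and the step is drawn as `C[N:3](C[CH:2]=[CH2:9])[C:1](=O)O>>C[N:3]1C[CH:2]1[CH2:9][C:1](=O)O`. A carbon-carbon bond forms, a carbon-nitrogen bond forms, a carbon-nitrogen bond breaks and a carbon-carbon double bond becomes a single bond: this pattern the step shares with the other members of its class, steps that start from one molecule, all from two public data sets, all recomputed at one level. The class takes in which changing bonds share an atom and leaves out all else in a structure; in size the members go up to 10 non-hydrogen atoms. The reactant is a carbamic acid. N3 carries a methyl group, an allyl chain and the carboxyl carbon C1, and C1 bears a carbonyl oxygen and a hydroxyl group. Within the allyl chain a methylene carbon links N3 to C2. C2 carries one hydrogen, and a double bond joins it to the terminal carbon C9, which carries two hydrogens. On the nitrogen side, N3-C1 breaks, which takes the carboxyl carbon off the nitrogen. The new bond C1-C9 forms at the terminal carbon of the alkene, and the new bond N3-C2 forms at its internal carbon. C2-C9 drops to a single bond. The product is an aziridine, with a three-membered ring of N3, the methylene carbon and C2. N3 now bears the methyl group and two ring bonds. C2 now bears a side chain in which C9 is a methylene carbon joined to the carboxyl group at C1. The two barriers told here count from the minimum at the reactant end of the path; in this class one molecule passes through the saddle point; all at B3LYP-D3(BJ)/def2-SVP in the gas phase, the geometries and harmonic frequencies too. At absolute zero the vibrations still hold energy, the zero-point energy; its change up to the saddle point corrects the electronic barrier. For this step the calculation gives 75.5 kcal/mol in electronic energy and 73.6 kcal/mol with zero-point energy: its correction is -1.9 kcal/mol. 180 of this class's steps give a median correction of -2.0 kcal/mol; their middle four fifths span -3.8 kcal/mol to -1.2 kcal/mol; the step told here lies inside that range. The rule to carry over: electronic barrier less 2.0 kcal/mol gives the barrier with zero-point energy, within 1.8 kcal/mol for at least four in five counted steps. Here: 75.5 kcal/mol less 2.0 kcal/mol leaves 73.5 kcal/mol, against 73.6 kcal/mol computed: 0.1 kcal/mol apart, inside the margin.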